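Student: Which bonds change in this step, and what becomes of the carbon that loses its silicon?

Tutor: Begin with the groups on the reacting atoms in `C[SiH:8](C)[C:1](c1cccnc1)=[O:2]>>C[SiH:8](C)[O:2][C:1]c1cccnc1`. On the left, Si8 bears two methyl groups and one hydrogen, and a single bond joins it to C1. C1 is a carbonyl carbon: it carries O2 by a double bond and also a pyridine ring, joined through the ring carbon one atom removed from the ring nitrogen. The step drawn here, read from left to right, is a 1,2-shift of silicon from carbon to oxygen in an acylsilane. Si8-C1 breaks and Si8-O2 forms. C1-O2 drops to a single bond. On the right, O2 stands between Si8 and C1, with one single bond to each and no formal charge. C1 has two bonds as drawn, one to O2 and one to the pyridine ring, and it carries no hydrogen and no formal charge, which makes it a carbene carbon. Nothing was optimised in a solvent model: the gas-phase geometries are kept, and the energy in such a model is computed on them as they are; the barriers told here are electronic energies, all at B3LYP-D3(BJ)/def2-SVP; each barrier stands above the reactant at its lowest located minimum. This step's barrier is 36.9 kcal/mol in the gas phase and 38.0 kcal/mol in a conductor-like polarizable continuum model of acetonitrile: the change of medium shifts the barrier by +1.1 kcal/mol. With 105 steps of this class counted, a median shift of +1.0 kcal/mol is found, and a span of +0.2 kcal/mol to +1.7 kcal/mol for eight of ten; this step, itself counted, lies within that span. As for a further step of this class, the barrier in the conductor-like model of acetonitrile is estimated as the one in the gas phase plus 1.0 kcal/mol; that estimate has a margin of 0.8 kcal/mol (so far does the span reach from its median); such a margin leaves the continuum model's own error aside; more than half of the median shift is margin here (0.8 kcal/mol of 1.0 kcal/mol): the direction carries to a further step, the size much less so. For the step at hand, 36.9 kcal/mol plus 1.0 kcal/mol gives 37.9 kcal/mol; the barrier computed in the conductor-like model of acetonitrile is 38.0 kcal/mol; the two lie 0.1 kcal/mol apart, inside the margin; had nothing been added, 1.1 kcal/mol would lie between the two.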